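Two bonds have to be made in `CC(=O)[C:8]#[N+:7][S-:6].[CH2:2]=[O:3]>>CC(=O)[C:8]1=[N:7][S:6][CH2:2][O:3]1`: C8-O3 and S6-C2. No bond breaks outright. C8-N7, drawn triple on the left, is drawn double on the right, and O3-C2 drops to a single bond. As drawn, from left to right, this step is a 1,3-dipolar cycloaddition of a nitrile sulfide to a carbonyl group. Partner A is `CC(=O)[C:8]#[N+:7][S-:6]`, which bears S6, N7 and C8, and partner B is `[CH2:2]=[O:3]`, which bears C2 and O3.

Now to the drawing itself. Partner A carries a formal plus charge on N7 and a formal minus charge on S6. C8 and S6 are the two ends of its chain of three atoms, and they have to reach across to the two atoms of the carbon-oxygen double bond of partner B. The product is `CC(=O)[C:8]1=[N:7][S:6][CH2:2][O:3]1`, with a five-membered ring. An acetyl group stands on C8 on both sides of the arrow, and C2 carries just two hydrogens until S6 arrives.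

As someone who has to make this ring, I want the geometry before any energy. Do both new bonds come in one move, or does an intermediate sit between the two ends? Along the path the bonds change in one stage. Where do the two bonds stand at the saddle point? The optimised structure has 1.98 Å for C8-O3 and 2.52 Å for S6-C2 at the transition state. For comparison, the finished ring has a C8-O3 distance of 1.37 Å at the product end of the path and an S6-C2 distance of 1.87 Å.

By bond order is meant the Wiberg bond order in the IAO basis, by charge the IAO charge, at B3LYP-D3(BJ)/def2-SVP. How far has each new bond come at the saddle point? C8-O3 stands at 28% of its change in bond order at the transition state, and S6-C2 stands at 38% of its change in bond order. The two forming bonds have made 33% of their change in bond order on average, and the saddle point is early. What has happened by then to the two bonds that are drawn as multiple bonds on the left? The calculation has a bond order of 2.18 for C8-N7 at the transition state and a bond order of 1.57 for O3-C2.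

Which way does charge run between the two partners? Partner A has given up 0.15 e of charge at the transition state, and partner B has taken up 0.15 e of charge at the transition state.

Now the energies. The level is ωB97M-V/def2-TZVP//B3LYP-D3(BJ)/def2-SVP in the gas phase and the energies are given in electronic energy, unless something else is named; a barrier is counted from the complex of the two partners. What does it cost to bend each partner into its shape at the saddle point? The electronic distortion energy of partner A at B3LYP-D3(BJ)/def2-SVP in the gas phase, 16.9 kcal/mol, is larger than that of partner B, 4.9 kcal/mol. Against that bill stands an electronic interaction energy of -22.8 kcal/mol between the two distorted partners at the transition state at B3LYP-D3(BJ)/def2-SVP in the gas phase.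

How high is the climb? In the calculation, the barrier in electronic energy above the complex of the two partners in the gas phase, always with the saddle point and the minima on both sides as optimised at B3LYP-D3(BJ)/def2-SVP, comes to 8.0 kcal/mol at B3LYP-D3(BJ)/def2-SVP, 8.5 kcal/mol at B3LYP-D3(BJ)/def2-TZVP, 10.5 kcal/mol at M06-2X/6-311+G(d,p), 9.8 kcal/mol at M06-2X/6-31G(d) and 8.6 kcal/mol at ωB97M-V/def2-TZVP. And where does the step end? The path arrives at a reaction energy in electronic energy between the minima at the two ends of the path at ωB97M-V/def2-TZVP//B3LYP-D3(BJ)/def2-SVP in the gas phase that comes to -36.9 kcal/mol.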